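What does the step `C[c:9]1nc[cH:8][n:6][n:2]1.c1cc(C[C:5]#[CH:1])co1>>C[c:9]1nc[cH:8][c:5](Cc2ccoc2)[cH:1]1.[N:6]#[N:2]` do to its labelled atoms, and what barrier does the calculation give for it?

On the triazine `C[c:9]1nc[cH:8][n:6][n:2]1`, C9 carries the methyl group and stands between N2 and the unlabelled ring nitrogen, while C8 carries a hydrogen and stands between N6 and the unlabelled ring carbon. N2 and N6 are bonded to each other, and this pair of nitrogens bridges C9 and C8 across the six-membered ring. On the alkyne `c1cc(C[C:5]#[CH:1])co1`, C1 is the terminal carbon and carries a hydrogen. C5 is the internal carbon and carries a methylene group, which links it to a ring carbon of a furan, one atom away from the ring oxygen.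

As drawn, from left to right, this step is a Diels-Alder reaction of a triazine or pyridazine with an alkyne in which dinitrogen leaves in the same kinetic step. From the saddle point the path followed at this level leads down to the aromatic ring and dinitrogen; at the bicyclic adduct's geometry, far below the saddle point, it crosses a nearly flat shelf, falling only a little, without stopping at a minimum: on this path cycloaddition and loss of dinitrogen are one step.

Two bonds form: C9-C1 joins the methyl-bearing carbon to the terminal alkyne carbon, and C8-C5 joins the hydrogen-bearing ring carbon to the internal alkyne carbon. Two bonds break: C9-N2 and N6-C8, which cut N2 and N6 out of the ring. These two atoms leave as dinitrogen, `N#N`, with a triple bond between them. The new ring in `C[c:9]1[cH:1][c:5](Cc2ccoc2)[cH:8]cn1` is a pyridine, in which C1-C5, the triple bond of the alkyne, has become a ring bond. In that ring, C9 bears the methyl group next to the ring nitrogen, C1 and C8 each bear a hydrogen, and C5 bears the methylene group with its furan.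

Electronic energies in the gas phase, barriers from the separated molecules; both levels on geometries from B3LYP-D3(BJ)/def2-SVP. At B3LYP-D3(BJ)/def2-SVP this step's barrier is 17.8 kcal/mol, at B3LYP-D3(BJ)/def2-TZVP 21.0 kcal/mol: a move by +3.2 kcal/mol. Computed alike, 296 steps of its class show a median move of +3.5 kcal/mol; eight of ten of those steps lie between +2.7 kcal/mol and +5.0 kcal/mol: this step lies inside that span. For a next step of this class computed alike, add the class's median to its barrier at B3LYP-D3(BJ)/def2-SVP and allow 1.5 kcal/mol either way for the barrier at B3LYP-D3(BJ)/def2-TZVP: eight of ten or more of the counted steps lay inside. Before anything is added, this step's two barriers stand 3.2 kcal/mol apart; the sum with the median is 21.3 kcal/mol, 0.3 kcal/mol the distance left: within the allowance. This step belongs to the 296 steps counted.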